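In `C/[CH:5]=[CH:6]/[CH:2]=[CH:7]/Cl` the four-carbon chain from C5 to C7 ends in a methyl group on C5 and a chlorine on C7. In `C1COC(C[CH:8]=[O:4])O1` C8 is an aldehyde carbon double-bonded to O4, and next to it sits a methylene that leads to a ring acetal. The step as drawn is `C/[CH:5]=[CH:6]/[CH:2]=[CH:7]/Cl.C1COC(C[CH:8]=[O:4])O1>>C[C@@H:5]1[CH:6]=[CH:2][C@H:7](Cl)[O:4][C@H:8]1CC1OCCO1`. The step drawn here, read from left to right, is a hetero-Diels-Alder reaction of a diene with a heterodienophile. C5-C8 forms and C7-O4 forms, while C6-C2 rises to a double bond and C5-C6, C2-C7 and C8-O4 each drop to a single bond. The product is a six-membered ring with one oxygen in it, and it keeps the chlorine and the methyl group. The transition state is exo, with the reacting atoms in a ring of six atoms.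

The forecaster reasoned that the aldehyde would get no help from conjugation or a catalyst. It thought the strong carbonyl pi bond should make the climb hard. The forecaster reasoned that trading two pi bonds for two sigma bonds should release a lot of energy. It expected the reaction to run clearly downhill, with lost conjugation at C5 and C7 giving some of the gain back.

In what follows, the level is ωB97M-V/def2-TZVP//B3LYP-D3(BJ)/def2-SVP in the gas phase, the energies are given in electronic energy and a barrier is counted from the separated molecules, unless something else is named. The calculation finds a 24.3 kcal/mol barrier in electronic energy above the separated molecules at ωB97M-V/def2-TZVP//B3LYP-D3(BJ)/def2-SVP in the gas phase. The blind forecast of 26.0 kcal/mol for the barrier in electronic energy above the separated molecules at ωB97M-V/def2-TZVP//B3LYP-D3(BJ)/def2-SVP in the gas phase turned out 1.7 kcal/mol too high, which counts as a hit.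

With zero-point energy the step shows a 26.8 kcal/mol barrier in electronic energy with zero-point energy above the separated molecules at ωB97M-V/def2-TZVP//B3LYP-D3(BJ)/def2-SVP in the gas phase. Enthalpy gives a 25.6 kcal/mol barrier in enthalpy above the separated molecules at ωB97M-V/def2-TZVP//B3LYP-D3(BJ)/def2-SVP in the gas phase. The harmonic free energy comes out as a 41.5 kcal/mol barrier in free energy (harmonic, 1 atm) above the separated molecules at ωB97M-V/def2-TZVP//B3LYP-D3(BJ)/def2-SVP in the gas phase. In the other standard state, the same treatment gives a 39.6 kcal/mol barrier in free energy (harmonic, 1 M) above the separated molecules at ωB97M-V/def2-TZVP//B3LYP-D3(BJ)/def2-SVP in the gas phase. The treatment of low modes after Grimme places each vibration's entropy between that of a harmonic oscillator and that of a free rotor, the softer the vibration the closer to the rotor, while zero-point energy and enthalpy stay harmonic. With that treatment the step carries a 41.8 kcal/mol barrier in free energy (low modes after Grimme, 1 atm) above the separated molecules at ωB97M-V/def2-TZVP//B3LYP-D3(BJ)/def2-SVP in the gas phase. The other standard state gives a 39.9 kcal/mol barrier in free energy (low modes after Grimme, 1 M) above the separated molecules at ωB97M-V/def2-TZVP//B3LYP-D3(BJ)/def2-SVP in the gas phase.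

Back in electronic energy, the same geometries can be read with other methods, and the barrier in electronic energy above the separated molecules in the gas phase, always with the saddle point and the minima on both sides as optimised at B3LYP-D3(BJ)/def2-SVP, comes to 17.5 kcal/mol at B3LYP-D3(BJ)/def2-SVP, 23.1 kcal/mol at B3LYP-D3(BJ)/def2-TZVP, 24.0 kcal/mol at ωB97X-D/6-311+G(d,p), 21.3 kcal/mol at ωB97X-D/def2-SVP and 24.3 kcal/mol at ωB97M-V/def2-TZVP. Staying with the same functional, set against B3LYP-D3(BJ)/def2-SVP, B3LYP-D3(BJ)/def2-TZVP//B3LYP-D3(BJ)/def2-SVP raises the barrier, counted from the separated molecules, by 5.6 kcal/mol; both barriers are in electronic energy in the gas phase. With the other functional on the same basis, set against B3LYP-D3(BJ)/def2-SVP, ωB97X-D/def2-SVP//B3LYP-D3(BJ)/def2-SVP raises the barrier, counted from the separated molecules, by 3.8 kcal/mol; both barriers are in electronic energy in the gas phase. On the remaining basis, set against B3LYP-D3(BJ)/def2-SVP, ωB97X-D/6-311+G(d,p)//B3LYP-D3(BJ)/def2-SVP raises the barrier, counted from the separated molecules, by 6.5 kcal/mol; both barriers are in electronic energy in the gas phase.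

Continuum solvent comes last, and here at B3LYP-D3(BJ)/def2-SVP, in electronic energy, a conductor-like polarizable continuum model of toluene in place of the gas phase raises the barrier, counted from the separated molecules, by 1.5 kcal/mol. With the other model of that solvent, at B3LYP-D3(BJ)/def2-SVP, in electronic energy, the SMD (solvation model based on density) continuum model of toluene in place of the gas phase raises the barrier, counted from the separated molecules, by 2.2 kcal/mol. Turning to the second solvent, at B3LYP-D3(BJ)/def2-SVP, in electronic energy, a conductor-like polarizable continuum model of acetonitrile in place of the gas phase raises the barrier, counted from the separated molecules, by 2.7 kcal/mol. In its other model, at B3LYP-D3(BJ)/def2-SVP, in electronic energy, the SMD (solvation model based on density) continuum model of acetonitrile in place of the gas phase raises the barrier, counted from the separated molecules, by 3.0 kcal/mol.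

Now to where the step leads. The separate molecules show a -31.9 kcal/mol reaction energy in electronic energy between the separate, relaxed molecules of the two sides at ωB97M-V/def2-TZVP//B3LYP-D3(BJ)/def2-SVP in the gas phase. The blind forecast of -20.0 kcal/mol for the reaction energy in electronic energy between the separate, relaxed molecules of the two sides at ωB97M-V/def2-TZVP//B3LYP-D3(BJ)/def2-SVP in the gas phase turned out 11.9 kcal/mol too high. The path ends show a -29.7 kcal/mol reaction energy in electronic energy between the minima at the two ends of the path at ωB97M-V/def2-TZVP//B3LYP-D3(BJ)/def2-SVP in the gas phase. The geometry's own level gives a -26.2 kcal/mol reaction energy in electronic energy between the minima at the two ends of the path at B3LYP-D3(BJ)/def2-SVP in the gas phase.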